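`C[N+:7](=[CH2:3])[CH-:2]/[CH:1]=[C:6](/c1cccc(Cl)c1)[CH3:4]`

The bonds to make and to break are H4-C3 and H4-C4, in the reaction `C[N+:7](=[CH2:3])[CH-:2]/[CH:1]=[C:6](/c1cccc(Cl)c1)[CH3:4]>>C[N:7]([CH3:3])/[CH:2]=[CH:1]\[C:6](c1cccc(Cl)c1)=[CH2:4]`. The step drawn here, read from left to right, is a [1,6] shift of hydrogen from a methyl group, cis to the dipole on the far carbon of the vinyl group, to the methylene end of a vinyl azomethine ylide, giving an N-methyl-1-aminodiene.

The reactant is a neutral molecule that carries two formal charges. N7 is the positive centre: it bears a methyl group, a double bond to the methylene carbon C3 and a single bond to C2. C2 bears one hydrogen and the negative charge, and is joined to C1, which is double-bonded to C6. C6 bears a chlorophenyl ring, with the chlorine meta to the point of attachment, and the methyl carbon C4, which holds H4 and two further hydrogens. The chain from C4 through C6, C1, C2 and N7 to C3 counts six atoms, and each end carbon has one heavy neighbour: C6 for C4, N7 for C3.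

On the product side, the former H4 sits on C3, now a methyl group on N7, and C4 is a methylene end with two hydrogens. H4 passes from C4 to C3. N7-C3 drops to a single bond, C1-C2 rises to a double bond, C6-C1 drops to a single bond, and C4-C6 rises to a double bond. The product, an aminodiene, has no formal charge on N7 or on C2.

The comparison is of electronic energies in the gas phase; by reaction energy is meant the difference between the reactant and the product, each at its lowest located minimum; the two levels differ in how the energy is computed, not in the structures: the geometries are those of B3LYP-D3(BJ)/def2-SVP. This step's reaction energy is -18.7 kcal/mol at B3LYP-D3(BJ)/def2-SVP and -23.9 kcal/mol at ωB97M-V/def2-TZVP: a shift of -5.2 kcal/mol. Within the class, over 127 counted steps, the median shift is -4.5 kcal/mol and eight of ten fall between -5.7 kcal/mol and -3.3 kcal/mol; among those counted, this step lies inside that span. On a further step of the class, the class's rule gives that step's reaction energy at ωB97M-V/def2-TZVP as the one at B3LYP-D3(BJ)/def2-SVP less 4.5 kcal/mol, give or take 1.2 kcal/mol (how far that span reaches from its median); that margin is on the change of level alone. For this step the rule yields -18.7 kcal/mol less 4.5 kcal/mol, that is -23.2 kcal/mol, where ωB97M-V/def2-TZVP gives -23.9 kcal/mol, a gap of 0.7 kcal/mol, inside the margin; without the median shift the two values lie 5.2 kcal/mol apart.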